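Given `CC(=O)N(C)[CH2:5][CH2:4][S@:1](C)=[O:6]>>CC(=O)N(C)[CH:5]=[CH2:4].C[S:1][OH:6]`, what does it take to make H5-O6 and to break H5-C5 and C4-S1, and how high is the barrier of this step? As drawn, from left to right, this step is a sulfoxide syn elimination. H5-O6 forms, H5-C5 breaks, C4-S1 breaks, C5-C4 rises to a double bond, and S1-O6 drops to a single bond. The reactant is one neutral molecule, an amide. Its nitrogen bears three groups: an acetyl group, a methyl group and a two-carbon chain. That chain runs from the nitrogen through C5 to C4 and ends at S1. C5 carries the nitrogen, C4, H5 and one further hydrogen. C4 carries C5, S1 and two hydrogens. S1 carries C4, a methyl group and O6, with a double bond drawn to O6, and its configuration is specified in the drawing. O6 has no other partner. Read along the bonds, the reacting atoms make an open chain in the reactant: H5, C5, C4, S1, O6. H5-O6 joins the two ends of that chain. The acetyl group and the methyl groups on nitrogen and sulfur are bonded in the same way on both sides of the arrow. One molecule goes in and two neutral molecules come out, with C4-S1 as the bond that divides them. In the alkene product, the amide nitrogen now bears a vinyl group: C5 holds the nitrogen and one hydrogen, and C4 is a methylene end. In the other product, S1 bears the methyl group and O6, and O6 bears the former H5. The geometries come from B3LYP-D3(BJ)/def2-SVP; the barriers, electronic energies in the gas phase, count from the reactant at its lowest located minimum. The barrier of this step: 29.3 kcal/mol at B3LYP-D3(BJ)/def2-SVP; 42.4 kcal/mol at ωB97M-V/def2-TZVP; the move, +13.1 kcal/mol. In its class, 48 steps computed alike, the same change comes to +12.1 kcal/mol in the median and to between +10.3 kcal/mol and +13.9 kcal/mol in eight of ten: this step lies inside that span. What to allow for on a next step of this class computed alike: 1.8 kcal/mol around the barrier at B3LYP-D3(BJ)/def2-SVP with the class's median added, as in eight of ten or more of these steps. This step's own sum, 41.4 kcal/mol, misses its barrier at ωB97M-V/def2-TZVP by 1.0 kcal/mol: within the allowance; taken as it is, the barrier at B3LYP-D3(BJ)/def2-SVP misses that at ωB97M-V/def2-TZVP by 13.1 kcal/mol; this step is itself among the 48 steps counted.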